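Bonds to make and break in `C=C(C)[C:9](O)=[O:6].N[CH:4]([OH:2])[CH3:1]>>N[CH:4]=[O:2].C=C(C)[C:9](O)([OH:6])[CH3:1]`: C1-C9 and H2-O6 form, C4-C1 and O2-H2 break. C4-O2 rises to a double bond, and C9-O6 drops to a single bond. Read as a swap between two ordinary-looking molecules, the amino alcohol `[CH3:1][CH:4](N)[OH:2]` hands its methyl carbon C1 to the acid carbon C9 and its hydroxyl hydrogen H2 to the carbonyl oxygen O6. What remains of the amino alcohol is formamide, `N[CH:4]=[O:2]`, with the amino group still on C4. The acid `C=C(C)C(=O)O` ends up as `C=C(C)C(C)(O)O`, a carbon carrying two hydroxyl groups, and its carbon-carbon double bond stays as drawn.

The calculation has a saddle point for this step, and there the reacting atoms form a ring of six atoms: C4, O2, H2, O6, C9 and C1. That structure and the minima on both sides were optimised at B3LYP-D3(BJ)/def2-SVP, and every other level here is a single point on those same geometries.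

A barrier on a page always belongs to some level. Two questions come up for anyone planning a reaction. How high is this saddle point above the two starting molecules? And how much does that number change from one level to another?

The level is B3LYP-D3(BJ)/def2-SVP in the gas phase and the energies are given in electronic energy, unless something else is named; a barrier is counted from the separated molecules. The calculation gives a barrier in electronic energy above the separated molecules at B3LYP-D3(BJ)/def2-SVP in the gas phase that comes to 57.3 kcal/mol. The step comes with a 2.4 kcal/mol reaction energy in electronic energy between the separate, relaxed molecules of the two sides at B3LYP-D3(BJ)/def2-SVP in the gas phase.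

The next level to try carries the same name with the dispersion term left off. Single points on the same geometries yield a barrier in electronic energy above the separated molecules at B3LYP/def2-SVP//B3LYP-D3(BJ)/def2-SVP in the gas phase that comes to 65.8 kcal/mol. For the step as a whole, the figure is a 3.7 kcal/mol reaction energy in electronic energy between the separate, relaxed molecules of the two sides at B3LYP/def2-SVP//B3LYP-D3(BJ)/def2-SVP in the gas phase. What does the dispersion term do to the barrier? At B3LYP-D3(BJ)/def2-SVP, in electronic energy, the D3(BJ) dispersion term lowers the barrier, counted from the separated molecules, by 8.5 kcal/mol.

The last level changes both the functional and the basis set. How big is the shift there? Its single points yield a barrier in electronic energy above the separated molecules at ωB97M-V/def2-TZVP//B3LYP-D3(BJ)/def2-SVP in the gas phase that comes to 69.3 kcal/mol. The step as a whole comes with a 2.1 kcal/mol reaction energy in electronic energy between the separate, relaxed molecules of the two sides at ωB97M-V/def2-TZVP//B3LYP-D3(BJ)/def2-SVP in the gas phase. In electronic energy in the gas phase, the change from B3LYP-D3(BJ)/def2-SVP to ωB97M-V/def2-TZVP//B3LYP-D3(BJ)/def2-SVP raises the barrier, counted from the separated molecules, by 12.0 kcal/mol.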